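`C[C@:2]12C[C@H](Sc3ccccc3)[C@H:5]([N:7]=[N:8]1)[N:1]=[N:9]2>>C[C:2]1=[N:8][N:7]=[CH:5][C@@H](Sc2ccccc2)C1.[N:1]#[N:9]`

`C[C@@H]1C[C@:2]2(C)[N:8]=[N:7][C@H:5]1[N:1]=[N:9]2>>C[C@@H]1C[C:2](C)=[N:8][N:7]=[CH:5]1.[N:1]#[N:9]`

The pair shown is made of two reactions of a single class: each time, from left to right as drawn, a retro-Diels-Alder loss of dinitrogen from the bridged adduct of an azine and an alkene or allene.

The single change between the two structures is one group: the ring carbon bonded to C5 carries a phenylthio group in the phenylthio member and a methyl group in the methyl member. On the left-hand side of each reaction stands one bridged bicyclic molecule. C2 and C5 are its bridgeheads, and three bridges span them: N8 and N7, N9 and N1, and a two-carbon unit made up of a methylene carbon, bonded to C2, and the carbon that bears the changed group. On the right-hand side stand two molecules: dinitrogen, made of N1 and N9, and a six-membered ring of C2, N8, N7, C5 and the same two carbons. The bonds C2-N9 and N1-C5 break. The right-hand side has no new connection between atoms; its new bonds are changes of order between atoms already joined. C2-N8 rises to a double bond, and so does C5-N7. N9-N1 rises to a triple bond. N7-N8 drops to a single bond. The changed group stands on neither side on an atom whose bonds change. On both sides it sits on the carbon next to C5, and the methylene carbon lies between that carbon and C2.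

Both reaction energies are defined alike: the difference between the separate, relaxed molecules of the two sides, with the left-hand side subtracted; lower means further towards the negative; at 1.0 kcal/mol or less apart, two reaction energies are too close to call; the reaction energies compared come from the single level B3LYP-D3(BJ)/def2-SVP, for the gas phase; structures are not part of the comparison: reactants and products are those of B3LYP-D3(BJ)/def2-SVP, and so are the harmonic frequencies; zero-point correction means adding, for each molecule, the energy that its harmonic vibrations keep at absolute zero.

In electronic energy the phenylthio member shows a reaction energy of -35.2 kcal/mol, the methyl member one of -32.2 kcal/mol: the phenylthio member is lower in reaction energy by 3.0 kcal/mol.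

The reaction energies in the zero-point-corrected energy are -39.2 kcal/mol (the phenylthio member) and -36.4 kcal/mol (the methyl member), so that the phenylthio member lies 2.8 kcal/mol lower.

The difference, the methyl member's reaction energy less the phenylthio member's, is itself a reaction energy: that of a formal exchange, the methyl member's reaction run forwards and the phenylthio member's run backwards.

As the kind of energy changes, the phenylthio member's reaction energy shifts by -4.0 kcal/mol, the methyl member's by -4.2 kcal/mol: the difference goes from +3.0 kcal/mol to +2.8 kcal/mol, a change of 0.2 kcal/mol.

For 416 counted pairs from 385 reactions of the class, this change of the kind of energy shifts a reaction energy by 4.1 kcal/mol and the difference within a pair by 0.1 kcal/mol, median sizes; in eight pairs out of ten the difference changes by at most 0.2 kcal/mol; of 191 pairs with a lower member in electronic energy, that member is still the lower in the zero-point-corrected energy in 183, the other one in none, and the call is too close in 8; this pair is one of the pairs counted for the class.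

On a further pair from this class, the difference in electronic energy serves as the estimate in the zero-point-corrected energy, to within 0.2 kcal/mol eight times out of ten; the ranking is kept in 183 of 191 ranked pairs; for a single reaction energy the median shift is 4.1 kcal/mol: at least twice a difference's 0.1 kcal/mol; the 0.2 kcal/mol reflects how the differences scatter, not how accurate the harmonic treatment is.

Held against that rule, this pair's difference changes by 0.2 kcal/mol, within the rule's 0.2 kcal/mol; the ranking is the same both times: the phenylthio member lies lower in electronic energy and in the zero-point-corrected energy.

How often such an estimate holds was counted on some computed cases of the class; for further cases it may hold less often.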